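Which bonds change in `C[CH:3]=[O:5].C=[CH:4][C:1](C)(N)[OH:7]>>C[C:1](N)=[O:7].C=[CH:4][CH:3](C)[OH:5]`, and what barrier does the step have in two kinds of calculation?

The bonds to make are C3-C4 and O5-H7; the bonds to break are C4-C1 and H7-O7. In this step, as in every member of its class, a carbon-carbon bond forms, a hydrogen-oxygen bond forms, a carbon-carbon bond breaks, a hydrogen-oxygen bond breaks, a carbon-oxygen single bond becomes a double bond and a carbon-oxygen double bond becomes a single bond; the members are steps that start from two molecules, all from a public data set and recomputed here. The class takes in which changing bonds share an atom and leaves out all else in a structure; in size the members go up to 10 non-hydrogen atoms.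

Acetaldehyde, `C[CH:3]=[O:5]`, has a carbonyl carbon C3 that bears a methyl group and a hydrogen and is double-bonded to O5. In `C=[CH:4][C:1](C)(N)[OH:7]`, C1 bears a methyl group, an amino group, the hydroxyl oxygen O7 with its hydrogen H7, and the vinyl carbon C4, which carries a hydrogen and is double-bonded to a terminal methylene. H7 passes from O7 to O5, and the vinyl group passes from C1 to C3, attached through C4. C1-O7 rises to a double bond, and C3-O5 drops to a single bond. At the saddle point the reacting atoms C1, C4, C3, O5, H7 and O7 form a ring of six atoms. The products are acetamide, `C[C:1](N)=[O:7]`, in which C1 now bears the methyl group, the amino group and a double bond to O7, and the secondary alcohol `C=[CH:4][CH:3](C)[OH:5]`, in which C3 now bears the vinyl group through the new carbon-carbon bond and O5 bears the former H7.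

Barriers from the separated molecules, in electronic energy, in the gas phase, on geometries optimised at B3LYP-D3(BJ)/def2-SVP. Between M06-2X/def2-TZVP and ωB97M-V/def2-TZVP this step's barrier moves by +2.2 kcal/mol: from 44.6 kcal/mol to 46.8 kcal/mol. That move has a median of +1.4 kcal/mol in its class (119 steps computed alike) and runs from -0.2 kcal/mol to +2.2 kcal/mol in eight of ten: this step lies at the upper edge of that span. A median move of +1.4 kcal/mol is less than the scatter around it: the allowance counts for more than the median; what carries over to a next step computed alike is the barrier at M06-2X/def2-TZVP plus the class's median, with an allowance of 1.6 kcal/mol, as an estimate of the barrier at ωB97M-V/def2-TZVP: of the steps counted, eight of ten or more bear that out. Taken as it is, this step's barrier at M06-2X/def2-TZVP misses the one at ωB97M-V/def2-TZVP by 2.2 kcal/mol; with the median added it reads 46.0 kcal/mol and misses by 0.8 kcal/mol: within the allowance. The 119 steps counted include this step.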